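`Cl/[CH:3]=[CH:1]/[CH:6]=[CH2:4].O=C[CH:9]=[CH2:5]`

Student: How high is the barrier when these two molecules close a ring, and what does the transition state look like?

Tutor: Let us walk through it the way somebody did who saw the structures and nothing else. The forecaster thought at once of a cycloaddition through one transition state. The forecaster reasoned that the aldehyde group would make the methylene end of the enal, C5, its more reactive carbon. It reasoned that the chlorine on C3 would push the reactivity of the four-carbon chain toward the remote end, C4. In the path asked about, each new bond would then join a strongly activated atom to a weakly activated one. From that pairing the forecaster inferred that the two new bonds should be made to nearly equal extents. The bond to C5 should still be somewhat the shorter of the two, the forecaster thought. For the barrier, the forecaster argued that this way of joining the ends should be the less easy one, and that bringing two free molecules into one should cost entropy. The transition state was expected to be central, since the forecaster pictured both new bonds as still long while the chain would already be bent toward the ring.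

Now the structures themselves, before any number. The whole change reads `Cl/[CH:3]=[CH:1]/[CH:6]=[CH2:4].O=C[CH:9]=[CH2:5]>>O=C[C@@H:9]1[CH2:4][CH:6]=[CH:1][C@H:3](Cl)[CH2:5]1`. To fix the names, partner A is `[CH2:4]=[CH:6]/[CH:1]=[CH:3]/Cl`, which bears C1, C3, C4 and C6, and partner B is `[CH2:5]=[CH:9]C=O`, which bears C5 and C9. Two bonds form: C4-C9 forms and C3-C5 forms. Within the chain, C6-C1 rises to a double bond, while C4-C6 drops to a single bond and C1-C3 drops to a single bond. In the enal, C9-C5 drops to a single bond. The product `O=C[C@@H:9]1[CH2:4][CH:6]=[CH:1][C@H:3](Cl)[CH2:5]1` is a six-membered ring that carries the chlorine on C3 and the aldehyde group on C9. At the saddle point the reacting atoms form a ring of six atoms, in the endo shape, with the aldehyde's carbonyl group s-cis to the reacting double bond beside it.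

What does the optimised saddle point look like? It is a true one, with a single imaginary frequency of 448i cm-1, and the path has a single stage. I take the bond at the unsubstituted end of partner A: the geometry has a C4-C9 distance of 2.44 Å at the transition state. On that length, the forecast of 2.29 Å for C4-C9 is 0.15 Å shorter than the calculated value and counts as a hit. At the chlorine-bearing carbon, the calculation finds a C3-C5 distance of 2.11 Å. The forecast of 2.22 Å for C3-C5 is 0.11 Å longer than the calculated value and counts as a hit. For scale, the finished ring has a C4-C9 distance of 1.55 Å at the product end of the path and a C3-C5 distance of 1.54 Å.

A distance alone does not tell how much bond there is, so we turn to bond orders. A word on what they mean here: the bond orders are of Wiberg's kind, in the IAO basis and the charges are IAO charges, at B3LYP-D3(BJ)/def2-SVP. Between the two partners we find C4-C9 with a bond order of 0.26 at the transition state and C3-C5 with a bond order of 0.43. Inside partner A the chain shows C4-C6 with a bond order of 1.55, C6-C1 with a bond order of 1.37 and C1-C3 with a bond order of 1.43. Partner B has C9-C5 with a bond order of 1.46. Measured against the whole change of each bond, C4-C9 has made 26% of its change in bond order, and C3-C5 has made 42% of its change in bond order. The two new bonds are thus made to more unequal extents than the forecaster expected. Across both, on average the two forming bonds stand at 34% of their change in bond order. This brings us to the place of the saddle point along the way from reactants to product: the blind forecast that the transition state would be central does not hold: the transition state is early.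

Now your question about the height. Before any energy, the convention: the level is ωB97M-V/def2-TZVP//B3LYP-D3(BJ)/def2-SVP in the gas phase and the energies are given in free energy (harmonic, 1 atm), unless something else is named; a barrier is counted from the separated molecules. The ring closure as a whole comes with a reaction energy in free energy (harmonic, 1 atm) between the separate, relaxed molecules of the two sides at ωB97M-V/def2-TZVP//B3LYP-D3(BJ)/def2-SVP in the gas phase that comes to -27.4 kcal/mol. What it costs to reach the saddle point can be split into parts. Bending the two molecules into their shapes there takes an electronic distortion energy of partner A of 18.9 kcal/mol at B3LYP-D3(BJ)/def2-SVP in the gas phase and an electronic distortion energy of partner B of 9.2 kcal/mol at B3LYP-D3(BJ)/def2-SVP in the gas phase. Set against this stands an electronic interaction energy of -17.5 kcal/mol between the two distorted partners at the transition state at B3LYP-D3(BJ)/def2-SVP in the gas phase. The result of that split is a 10.7 kcal/mol barrier in electronic energy above the separated molecules at B3LYP-D3(BJ)/def2-SVP in the gas phase. The answer to your question itself is a 32.7 kcal/mol barrier in free energy (harmonic, 1 atm) above the separated molecules at ωB97M-V/def2-TZVP//B3LYP-D3(BJ)/def2-SVP in the gas phase. As for the height, the blind forecast of 29.5 kcal/mol for the barrier in free energy (harmonic, 1 atm) above the separated molecules at ωB97M-V/def2-TZVP//B3LYP-D3(BJ)/def2-SVP in the gas phase lies 3.2 kcal/mol under the calculated value.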